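`C[CH:1](C)[C:9](N)(N(N)N)[OH:4]`

Which bonds between the named atoms C1, C9, O4 and H4 have to be made and broken in `C[CH:1](C)[C:9](N)(N(N)N)[OH:4]>>C[CH2:1]C.NN(N)[C:9](N)=[O:4]`, and what is new in the two products? The steps of one class all share one pattern of changing bonds between the same elements; in this step a carbon-hydrogen bond forms, a carbon-carbon bond breaks, a hydrogen-oxygen bond breaks and a carbon-oxygen single bond becomes a double bond; the members are steps that start from one molecule, taken from two public data sets and computed anew. For the class it counts which bonds change and which of them share an atom, nothing else in the molecule; no member has more than 10 non-hydrogen atoms.

The answer starts with the bonds: C1-H4 forms, H4-O4 breaks, C1-C9 breaks, and C9-O4 rises to a double bond. The reactant `C[CH:1](C)[C:9](N)([OH:4])N(N)N` is an open-chain molecule built round C9, a saturated carbon with four single bonds: to C1, to O4, to an amino group, and to a nitrogen that carries two amino groups of its own. O4 is the oxygen of a hydroxyl group, and H4 is its hydrogen. C1 is the central carbon of an isopropyl group: besides C9, it bears two methyl groups and one hydrogen. The atoms C1, C9, O4 and H4 lie in a row joined by three bonds, and the new bond C1-H4 links the two ends of that row. At the saddle point these reacting atoms form a ring of four atoms. C1-C9 is the one link between the isopropyl group and the rest of the molecule, so the step gives two molecules. New in the propane `C[CH2:1]C` is the former H4 on C1, in the place that C9 held. New in `N[C:9](=[O:4])N(N)N` is the carbonyl group: C9 now has three neighbours, and O4 bears no hydrogen.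

Measured from the minimum at the reactant end of the path, the two barriers share one level, B3LYP-D3(BJ)/def2-SVP, which also gave geometries and harmonic frequencies; the gas counts as ideal, 1 atm, 298.15 K; in this class one molecule passes through the saddle point. A free energy of activation holds more than the electronic barrier: the changes in zero-point energy and thermal enthalpy, and the entropy change times minus the temperature. This step has an electronic barrier of 48.9 kcal/mol; in free energy it stands at 43.1 kcal/mol: a correction of -5.8 kcal/mol. The entropy term alone comes to -1.8 kcal/mol: a single molecule keeps its translation and nearly all its rotation on the way to the saddle point. Among 191 steps of this class the correction runs from -6.4 kcal/mol to -3.9 kcal/mol in four cases of five, with -5.2 kcal/mol as its median; the step told here lies inside that range. With only the electronic barrier of a further step in hand: take off 5.2 kcal/mol, keep 1.3 kcal/mol as margin; at least four of five counted steps lay inside. Tried on this step: 48.9 kcal/mol with 5.2 kcal/mol taken off comes to 43.7 kcal/mol; the calculation gives 43.1 kcal/mol: 0.6 kcal/mol off, inside the margin.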